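How does the anion drawn below turn into an isocyanate and a bromide ion, which bonds change on the way, and how high is the barrier?

The reaction as drawn is `C[C:5](C)(c1cccc(C(F)(F)F)c1)[C:4](=[O:6])[N-:2][Br:8]>>C[C:5](C)(c1cccc(C(F)(F)F)c1)[N:2]=[C:4]=[O:6].[Br-:8]`.

On the left, C5 is a quaternary carbon: it carries two methyl groups and an aryl ring, and that ring bears a trifluoromethyl group in the meta position. The fourth bond of C5 goes to C4, the carbonyl carbon, which has a double bond to O6 and a single bond to N2. N2 carries the formal negative charge and is bonded to Br8. On the right, C5 is bonded to N2, C4 stands between N2 and O6 with a double bond to each, and Br8 is a separate bromide ion that carries the negative charge. Read off the drawing, C5-N2 forms, C5-C4 breaks and N2-Br8 breaks, while C4-N2 rises to a double bond. C5 thus changes its partner from C4 to N2, and its two methyl groups and its aryl ring stay on it.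

As drawn, from left to right, this step is a Hofmann rearrangement of an N-haloamide anion to an isocyanate and a halide ion.

Several matters stay open on the drawing alone, and the calculation has to settle them. Throughout, the setting, unless another is named: electronic energy, B3LYP-D3(BJ)/ma-def2-SVP (with p functions on hydrogen), a conductor-like polarizable continuum model of water, with a barrier measured from the minimum at the reactant end of the path; the geometries were optimised in that medium too. For the bonds, the bond orders are of Wiberg's kind, in the IAO basis.

Where along the path does the transition state lie? The transition state is reached at 31% of the stretch of the path in which the bonds change. Look at the three bonds around C5 and N2: at 31% of the stretch of the path in which the bonds change, the electronic energy at B3LYP-D3(BJ)/ma-def2-SVP (with p functions on hydrogen) in a conductor-like polarizable continuum model of water is 14.7 kcal/mol above the minimum at the reactant end of the path, with C5-N2 at 2.27 Å (bond order 0.19), C5-C4 at 1.88 Å (0.46), N2-Br8 at 2.49 Å (0.36).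

Judged by the bonds, is this transition state early or late? Early or late is judged here by the bond orders: on average the three forming and breaking bonds have come 42% of their way at the transition state (early under 40%, late over 60%), which makes it central; the place on the way, in per cent of the stretch, is a second measure.

How high is the barrier? The calculation gives a barrier that comes to 14.7 kcal/mol in electronic energy above the minimum at the reactant end of the path at B3LYP-D3(BJ)/ma-def2-SVP (with p functions on hydrogen) in a conductor-like polarizable continuum model of water. Beside it stands a barrier that comes to 20.8 kcal/mol in electronic energy above the minimum at the reactant end of the path at ωB97M-V/def2-TZVP//B3LYP-D3(BJ)/ma-def2-SVP (with p functions on hydrogen) in a conductor-like polarizable continuum model of water.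

Do the bonds change together or one after the other? Along the path C5-N2 lags behind N2-Br8. In figures, N2-Br8 reaches half of its change at 28% of the stretch of the path in which the bonds change, and C5-N2 reaches half of its change at 61% of that stretch. The path has a single stage.

Then take C5-N2 again, with C5-C4 and N2-Br8 beside it: at 99% of the stretch of the path in which the bonds change, the electronic energy at B3LYP-D3(BJ)/ma-def2-SVP (with p functions on hydrogen) in a conductor-like polarizable continuum model of water is 28.2 kcal/mol below the minimum at the reactant end of the path, with C5-N2 at 1.52 Å (bond order 0.84), C5-C4 at 2.24 Å (0.04), N2-Br8 at 3.23 Å (0.01).

The path goes on beyond the point at 99% of that stretch: the energy there is still 17.9 kcal/mol above the minimum at the product end of the path. The calculation finds a reaction energy that comes to -46.1 kcal/mol in electronic energy between the minima at the two ends of the path at B3LYP-D3(BJ)/ma-def2-SVP (with p functions on hydrogen) in a conductor-like polarizable continuum model of water.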